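Which bonds have to be made and which broken in `CC(=O)O[C@H:3](C)/[CH:5]=[CH:2]\[CH:1]=[CH2:4]>>CC(=O)O/[C:3](C)=[CH:5]\[CH:2]=[CH:1]/[CH3:4]`? H3-C4 has to be made and H3-C3 has to be broken, and these two are the only bonds that come or go.

As drawn, from left to right, this step is a [1,5]-sigmatropic hydrogen shift.

What is the reactant? `[CH2:4]=[CH:1]/[CH:2]=[CH:5]\[C@@H:3](C)OC(C)=O` is an acetate ester. C3 is a stereocentre with four different groups on it: the acetoxy oxygen, a methyl group, H3 and C5. From C5 a conjugated diene runs on: C5 is doubly bonded to C2, C2 singly bonded to C1, and C1 doubly bonded to C4, a methylene end. C5, C2 and C1 each carry one hydrogen and no other substituent. C3 and C1 are drawn cis across C5-C2.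

Where do the two ends of the hydrogen's path lie? H3 starts on C3 and arrives on C4, and these are the two ends of the five-carbon chain C3, C5, C2, C1, C4.

What becomes of the carbon-carbon bonds along that chain? C3-C5 rises to a double bond and C2-C1 rises to a double bond. C5-C2 drops to a single bond and C1-C4 drops to a single bond.

What is new in the product? `[CH3:4]/[CH:1]=[CH:2]\[CH:5]=[C:3](\C)OC(C)=O` is an enol acetate with a new diene, C3-C5 and C2-C1 being its double bonds. C3 now bears the acetoxy oxygen, the methyl group and its double bond to C5, and its stereocentre is gone. C4 is now a methyl group that holds the former H3. The acetoxy oxygen and C2 are drawn cis across C3-C5, and C5 and C4 are drawn cis across C2-C1.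

On geometries from B3LYP-D3(BJ)/def2-SVP throughout: electronic energies in the gas phase, with barriers from the reactant at its lowest located minimum. The barrier of this step: 36.1 kcal/mol at B3LYP-D3(BJ)/def2-SVP; 38.9 kcal/mol at B3LYP-D3(BJ)/def2-TZVP; the move, +2.8 kcal/mol. Eight of ten of the 502 steps of its class computed alike show a move between +0.7 kcal/mol and +1.9 kcal/mol, with a median of +1.4 kcal/mol: this step lies over the upper end of that span. Add the class's median to a barrier at B3LYP-D3(BJ)/def2-SVP: in eight of ten or more of these steps the sum lay within 0.7 kcal/mol of the barrier at B3LYP-D3(BJ)/def2-TZVP; on a next step of the class allow for as much. For this step the sum did not come within the allowance: 37.5 kcal/mol, 1.4 kcal/mol from its barrier at B3LYP-D3(BJ)/def2-TZVP.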